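`CC(C)(C)/[CH:1]=[CH:3]/[CH2:2][SiH:6](C)C>>CC(C)(C)[C@H:1]([SiH:6](C)C)[CH:3]=[CH2:2]`

`C[SiH:6](C)[CH2:2]/[CH:3]=[CH:1]/[N+](=O)[O-]>>C[SiH:6](C)[C@H:1]([N+](=O)[O-])[CH:3]=[CH2:2]`

Each of the two reactions drawn here, read from left to right, is a 1,3-silyl shift of an allylsilane.

In both reactions the reacting framework is one three-carbon chain, C2, C3 and C1, with a dimethylsilyl group on the methylene carbon C2 and a double bond between C3 and C1. Si6 bears two methyl groups and one hydrogen, and these stay on silicon. One bond forms, Si6-C1, and one breaks, Si6-C2, so silicon ends up on C1. C2-C3 rises to a double bond and C3-C1 drops to a single bond. The one group that is changed sits directly on C1, the atom that gains the bond to silicon. In the tert-butyl member it is a tert-butyl group, attached through its quaternary carbon. In the nitro member it is a nitro group, attached through its nitrogen, which carries a formal positive charge, with a formal negative charge on one oxygen. Each product is a terminal alkene with C2 as its methylene end. Its C1 is a stereocentre bearing hydrogen, Si6, C3 and the changed group: the tert-butyl group in the product of the tert-butyl member, the nitro group in the product of the nitro member.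

Each structure is the one optimised in the gas phase, with the solvent model added by a single-point calculation; either member's barrier starts from the reactant at its lowest located minimum; all barriers here are electronic energies from one level, B3LYP-D3(BJ)/def2-SVP; gaps of 1.0 kcal/mol or less are left uncalled.

The tert-butyl member comes to a barrier of 52.1 kcal/mol in the gas phase, the nitro member to one of 42.8 kcal/mol: the two lie 9.3 kcal/mol apart, and the nitro member has the lower barrier.

In a conductor-like polarizable continuum model of acetonitrile, the tert-butyl member has a barrier of 51.6 kcal/mol and the nitro member one of 39.9 kcal/mol, a gap of 11.7 kcal/mol with the nitro member as the lower.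

The change from the gas phase to the conductor-like model of acetonitrile moves the tert-butyl member's barrier by -0.5 kcal/mol and the nitro member's by -2.9 kcal/mol; the gap, the nitro member's barrier less the tert-butyl member's, goes from -9.3 kcal/mol to -11.7 kcal/mol: a move of 2.4 kcal/mol.

Over 257 counted pairs, made of 198 reactions of this class, a single barrier moves by a median of 1.1 kcal/mol, the gap of a pair by a median of 0.3 kcal/mol, signs left aside; eight of ten gaps stay within 0.9 kcal/mol; of the 166 pairs whose gap is called in the gas phase, the order in the conductor-like model of acetonitrile is the same in 160, the reverse in none and too close to call in 6; this pair is among those counted.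

When a further pair of the class is taken up, the gap in the conductor-like model of acetonitrile is usually found within 0.9 kcal/mol of the gap in the gas phase; the barriers themselves move at least twice as far: 1.1 kcal/mol in the median against 0.3 kcal/mol; these numbers are on the change of medium alone, not on how true the continuum model is.

With 2.4 kcal/mol, the move of this pair's gap lies beyond the allowance of 0.9 kcal/mol; the nitro member has the lower barrier in the gas phase and in the conductor-like model of acetonitrile alike: the order holds.

How often such an estimate holds was counted on some computed cases of the class; for further cases it may hold less often.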